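At the reactant end of the path, every bond stands as drawn on the left of this scheme, with labels on the reacting atoms: `Fc1ccc([C:6]#[N+:5][CH2-:1])cc1.COC(=O)C[C:8]#[CH:4]>>COC(=O)C[C:8]1=[CH:4][CH2:1][N:5]=[C:6]1c1ccc(F)cc1`. In one molecule, C6 carries a fluorophenyl ring and is joined by a triple bond to N5, which bears a formal positive charge. N5 is joined in turn to C1, a methylene end with a formal negative charge. In the other molecule, C8 and C4 share a triple bond. C4 is the terminal carbon and bears one hydrogen, while C8 carries a methylene group attached to the ester group. The step drawn here, read from left to right, is a 1,3-dipolar cycloaddition of a nitrile ylide to an alkyne.

Two bonds form in the drawing, C6-C8 and C1-C4. C6 ends up bonded to the carbon that bears the ester side chain, and C1 to the carbon that bears the hydrogen. The right side of the scheme holds a five-membered ring with one nitrogen atom. In it, C8-C4 and N5-C6 are drawn as double bonds, and the fluorophenyl ring and the ester side chain stand on neighbouring ring carbons. C1 is a ring methylene between C4 and N5, and N5 has C1 and C6 as its two ring neighbours. C4 keeps its hydrogen in the drawing, and no atom is lost: the product holds every atom of the two molecules.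

Throughout, unless something else is named, an energy here is an electronic energy at B3LYP-D3(BJ)/def2-SVP in the gas phase and a barrier is counted from the complex of the two partners. The bond orders are of Wiberg's kind, in the IAO basis. The pairs to look at along the path are C6 with C8 and C1 with C4: 2% into the stretch of the path in which the bonds change, the electronic energy at B3LYP-D3(BJ)/def2-SVP in the gas phase stands at 8.4 kcal/mol above the complex of the two partners; C6-C8 is 2.69 Å long (bond order 0.06), C1-C4 is 2.81 Å long (0.06).

Where does the transition state lie? 28% of the stretch of the path in which the bonds change lies before the transition state. How far have the two forming bonds changed there? The two forming bonds have made 20% of their change in bond order at the transition state, on average: by that measure (under 40% early, over 60% late) it is early; where it lies on the way, in per cent of the stretch, is another measure. How high is that transition state? The calculation finds a barrier of 12.3 kcal/mol above the complex of the two partners, in electronic energy at B3LYP-D3(BJ)/def2-SVP in the gas phase. Beside it stands a barrier of 14.0 kcal/mol above the complex of the two partners, in electronic energy at ωB97M-V/def2-TZVP//B3LYP-D3(BJ)/def2-SVP in the gas phase. The path runs in one stage.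

The same four atoms, C6, C8, C1 and C4, come back into view on the other side of the saddle point: 97% into the stretch of the path in which the bonds change, the electronic energy at B3LYP-D3(BJ)/def2-SVP in the gas phase stands at 65.4 kcal/mol below the complex of the two partners; C6-C8 is 1.68 Å long (bond order 0.96), C1-C4 is 1.56 Å long (1.00). The path goes on beyond the point at 97% of that stretch: the energy there is still 18.6 kcal/mol above the minimum at the product end of the path. The calculation gives a reaction energy that comes to -84.0 kcal/mol between the minima at the two ends of the path, in electronic energy at B3LYP-D3(BJ)/def2-SVP in the gas phase.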